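A: First sight of the drawing: `n1c(-n2nc(C)[c:5](c2C)[CH2:1]C(C)C)nc(C)cc1C.c12ccccc2C(=O)[N:4](C1=O)[O:8]>>c1(n(nc([c:5]1[CH:1]C(C)C)C)-c1nc(cc(C)n1)C)C.O=C1[N:4]([OH:8])C(c2c1cccc2)=O`. The forecaster thought that the electrophilic oxygen O8 would take H1 from C1. Read left to right, the step is a hydrogen atom transfer to the phthalimide N-oxyl radical.

B: What stands around C1 in the drawing?

A: C1 carries an isopropyl group and is bonded to ring carbon C5 of a pyrazole. One nitrogen of that pyrazole bears a pyrimidine ring. C1-H1 breaks and H1-O8 forms.

B: What would the forecaster make of the radical left at C1?

A: It reasoned that the radical would be benzylic in character and would delocalise into the pyrazole ring. The forecaster judged that C1 would remain a fairly electron-rich donor site for the electrophilic oxygen.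

B: And the balance between the two bonds to H1?

A: The forecaster reasoned that the carbon-hydrogen bond being broken would be a little weaker than the oxygen-hydrogen bond being formed. The step should then be nearly thermoneutral to mildly exergonic, with a central transition state.

B: What lengths would that give around H1?

A: The forecaster assumed that an oxygen-hydrogen bond would be intrinsically shorter than a carbon-hydrogen bond. A central transition state should therefore have C1-H1 stretched and H1-O8 somewhat shorter than it.

B: And the height of the barrier?

A: The forecaster thought that contact between the partners would be partly given up at the saddle point. Partners associated beforehand should pay little further entropy penalty. Loss of the stretching zero-point energy should lower the free barrier. It argued that radicals of this nitroxyl type should react more slowly than alkoxyl radicals.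

B: What does the calculation say?

A: The zero is the complex of both partners, in gas-phase free energy (298 K and 1 atm, low modes after Grimme). A neural network potential named OrbMol v2 gave structures and energies. The potential approximates ωB97M-V with def2-TZVPD. Every electronic energy holds a correction from a small network taught on related steps at the potential's target DFT level.

B: How do the two sides of the step compare?

A: This step has a -5.0 kcal/mol reaction energy from one end of the path to the other, with the products still together as one complex.

B: And the climb?

A: The calculation puts the step at a barrier of 18.6 kcal/mol. The blind forecast of 12.5 kcal/mol for the barrier ended up 6.1 kcal/mol too low. Just one starting conformer and arrangement of the partners was followed.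

B: What do the neighbouring bonds show?

A: On the ring side the optimised geometries show C5-C1 of length 1.50 Å at the start of the path, C5-C1 measuring 1.45 Å at the saddle and C5-C1 measuring 1.41 Å at the product end of the path. On the oxyl side come N4-O8 measuring 1.25 Å at the path's reactant end, N4-O8 measuring 1.33 Å at the saddle and N4-O8 measuring 1.36 Å at the path's end.

B: Now the bond that breaks.

A: The computed geometries have C1-H1 of length 1.10 Å at the path's start and C1-H1 measuring 1.28 Å at the transition state. The forecast of 1.30 Å for C1-H1 proved 0.02 Å too long.

B: And the bond that forms?

A: Here the computation yields H1-O8 of length 0.99 Å in the path's last minimum and H1-O8 measuring 1.28 Å at the transition state. The forecast of 1.20 Å for H1-O8 came out 0.08 Å too short. The drawing leaves out a hydrogen bond from the former H1 to a ring nitrogen (four bonds from C5), present at the end. The correction enters the electronic energy only, and the thermal terms are the potential's own.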